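`[H]/N=[C:5](/C)[C:1](=[O:3])[CH:4]=C`

How does carbon monoxide leave this ketone in a single step, and what does that step cost?

Let's start with what you can read off the drawing. The carbonyl carbon C1 carries O3 and has two carbon neighbours. One is C5, which bears a methyl group and the imine nitrogen. The other is C4, the inner carbon of a vinyl group. Written out with labels, the reaction is `[H]/N=[C:5](/C)[C:1](=[O:3])[CH:4]=C>>[O+:3]#[C-:1].[H]/N=[C:5](/C)[CH:4]=C`. Compare the two sides and you can see what must happen: C5-C4 forms, while C1-C5 and C1-C4 break. C1 and O3 leave as one small molecule, and C5 and C4 are left joined directly.

Before we look at any numbers, let's hear what a forecaster reasoned from these structures. The forecaster reasoned that nothing in them would pull the barrier down. It expected the cost to come from forcing two carbon-carbon bonds to break while a new one formed across atoms that start apart. The forecaster judged C1-C5 to be the weaker of the two bonds at C1. It expected C1-C5 to lengthen first and C1-C4 to last longer. The forecaster reasoned that the step would be close to thermoneutral. A step like that should have its transition state sit roughly midway. The motion should run as one continuous stage.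

Now let's walk along the path. Unless something else is named, an energy here is an electronic energy at B3LYP-D3(BJ)/def2-SVP in the gas phase, and a barrier is counted from the minimum at the reactant end of the path. The bond orders are of Wiberg's kind, in the IAO basis. The atoms to keep your eye on are C1, C4 and C5. At 2% of the stretch of the path in which the bonds change the electronic energy at B3LYP-D3(BJ)/def2-SVP in the gas phase is 18.4 kcal/mol above the minimum at the reactant end of the path, with C5-C4 at 2.39 Å (bond order 0.03), C1-C5 at 1.61 Å (0.88), C1-C4 at 1.50 Å (0.98).

Where does the transition state lie? The transition state comes at 44% of the stretch of the path in which the bonds change. The blind forecast that the transition state would be central does not hold: the three forming and breaking bonds have made 28% of their change in bond order at the transition state, on average: by that measure (under 40% early, over 60% late) it is early; where it lies on the way, in per cent of the stretch, is another measure. Now compare the three bonds at that saddle point: at the transition state, C1-C5 is further along than C1-C4, and at the transition state, C1-C5 is further along than C5-C4.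

How high is that saddle point? The calculation gives an 85.8 kcal/mol barrier in electronic energy above the minimum at the reactant end of the path at ωB97M-V/def2-TZVP//B3LYP-D3(BJ)/def2-SVP in the gas phase. Beside it stands an 81.2 kcal/mol barrier in electronic energy above the minimum at the reactant end of the path at B3LYP-D3(BJ)/def2-SVP in the gas phase. The blind forecast of 68.0 kcal/mol for the barrier in electronic energy above the minimum at the reactant end of the path at B3LYP-D3(BJ)/def2-SVP in the gas phase lies 13.2 kcal/mol under the calculated value.

Do the two breaking bonds change together or one after the other? The blind forecast that C1-C5 would change before C1-C4 along the path holds: along the path C1-C5 changes before C1-C4. Take each of them in turn: C1-C5 is half changed at 29% of the stretch of the path in which the bonds change, while C1-C4 is half changed at 77% of that stretch. For the new bond, C5-C4 is half changed at 57% of that stretch. Then there is the course of the whole motion: the blind forecast that the path would run in one stage holds: along the path the bonds change in one stage.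

Stay with C1, C4 and C5 for one more look. At 100% of the stretch of the path in which the bonds change the electronic energy at B3LYP-D3(BJ)/def2-SVP in the gas phase is 21.8 kcal/mol above the minimum at the reactant end of the path, with C5-C4 at 1.51 Å (bond order 1.01), C1-C5 at 2.69 Å (0.02), C1-C4 at 2.31 Å (0.09). The point at 100% of that stretch is not the path's end: its energy stands 17.3 kcal/mol above the minimum at the product end of the path. The step carries a 4.5 kcal/mol reaction energy in electronic energy between the minima at the two ends of the path at B3LYP-D3(BJ)/def2-SVP in the gas phase. For steps of this kind the more reliable ωB97M-V/def2-TZVP puts the reaction energy about 7 kcal/mol lower than B3LYP-D3(BJ)/def2-SVP does, which would make it about -2 kcal/mol for this step. In electronic energy the path therefore ends below its start, not above.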